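A forecaster was given the drawn structures, the bonds that change, the level, the medium and the question, and it saw no number from the calculation: no energy, no length, no bond order. The reaction as drawn is `COC(=O)[N-:9]/[N+:2](C)=[N:3]/C.O=[N+]([O-])[CH:1]=[CH2:5]>>COC(=O)[N:9]1[N:2](C)[N:3](C)[CH2:5][C@@H:1]1[N+](=O)[O-]`. As drawn, from left to right, this step is a 1,3-dipolar cycloaddition of an azimine to an alkene. Partner A is `C/[N:3]=[N+:2](\C)[N-:9]C(=O)OC`, which bears N2, N3 and N9, and partner B is `[CH2:5]=[CH:1][N+](=O)[O-]`, which bears C1 and C5.

On the drawing, N9 carries the negative charge and a methoxycarbonyl group. N2 carries the positive charge and a methyl group, and N3, joined to N2 by a double bond, carries a methyl group too. In partner B, C1 bears the nitro group and C5 is the methylene end of the double bond. Two bonds form, N3-C5 and N9-C1, and they close a five-membered ring that holds N9, N2, N3, C5 and C1. N3-N2 drops to a single bond, and so does C5-C1. What the drawing cannot tell is how long each forming bond is at the saddle point, how far each bond has come by then, or how high the climb is.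

The forecaster reasoned that the nitro group would draw density away and leave C5 open to attack by a nucleophile. It thought that the main flow of electrons would run from the dipole into the empty orbital of the alkene. It argued that the ester carbonyl would soak up charge from N9 and temper that nitrogen. It judged that N3 would offer a localized lone pair. From the structures one would therefore expect N3-C5 to be the shorter forming bond at the transition state, with N9-C1 lagging behind it. The forecaster reasoned that a polarizable dipole and an activated alkene should ease the climb from the complex of the two partners. It concluded that the forming bonds would still be long and the ring open at one end, which should place the transition state early on the path.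

Now the optimised structure. The saddle point carries a single imaginary frequency of 411i cm-1. At the methylene end, the geometry shows an N3-C5 distance of 1.89 Å at the transition state. The forecast of 2.05 Å for N3-C5 is 0.16 Å longer than the calculated value. At the nitro-bearing carbon, the calculated structure has an N9-C1 distance of 2.44 Å. The forecast of 2.50 Å for N9-C1 is 0.06 Å longer than the calculated value and counts as a hit. The product end of the path has an N3-C5 distance of 1.45 Å at the product end of the path and an N9-C1 distance of 1.42 Å.

Bond orders are Wiberg bond orders in the IAO basis, at B3LYP-D3(BJ)/def2-SVP. How far have the bonds come at the saddle point? The new pair shows an N3-C5 bond order of 0.50 at the transition state and an N9-C1 bond order of 0.23. The bonds that the partners bring with them show an N3-N2 bond order of 1.27, a C5-C1 bond order of 1.42 and an N2-N9 bond order of 1.32. N3-C5 has made 49% of its change in bond order, and N9-C1 has made 21% of its change in bond order. The two forming bonds have made 35% of their change in bond order on average, alongside a synchronicity of 0.61 at the transition state. As for the motion at the saddle point, of the stretching of the two forming bonds in the imaginary mode, N3-C5 makes up 83%. Along the path N3-C5 changes before N9-C1, and along the path the bonds change in one stage. Where the saddle point sits on the path is the next question. The blind forecast that the transition state would be early holds: the saddle point is early.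

The energies come next. The setting, unless another is named: electronic energy, ωB97M-V/def2-TZVP//B3LYP-D3(BJ)/def2-SVP, the gas phase, with a barrier measured from the complex of the two partners. This step's numbers are for its exo transition state. On the price of reshaping the two partners, the electronic distortion energy of partner A at B3LYP-D3(BJ)/def2-SVP in the gas phase, 8.7 kcal/mol, is smaller than that of partner B, 10.7 kcal/mol. The partners in those shapes meet with an electronic interaction energy of -19.2 kcal/mol between the two distorted partners at the transition state at B3LYP-D3(BJ)/def2-SVP in the gas phase. Over the whole step the calculation reports a reaction energy of -37.4 kcal/mol between the minima at the two ends of the path, in electronic energy at ωB97M-V/def2-TZVP//B3LYP-D3(BJ)/def2-SVP in the gas phase. For the climb from the complex, keeping the structures of the saddle point and of the minima on both sides as B3LYP-D3(BJ)/def2-SVP gave them, the barrier in electronic energy above the complex of the two partners in the gas phase is 9.2 kcal/mol at B3LYP-D3(BJ)/def2-SVP, 11.6 kcal/mol at B3LYP/6-31G(d), 12.3 kcal/mol at B3LYP-D3(BJ)/def2-TZVP, 14.2 kcal/mol at ωB97X-D/def2-TZVP and 13.3 kcal/mol at ωB97M-V/def2-TZVP. The blind forecast of 11.0 kcal/mol for the barrier in electronic energy above the complex of the two partners at ωB97M-V/def2-TZVP//B3LYP-D3(BJ)/def2-SVP in the gas phase lies 2.3 kcal/mol under the calculated value.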